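`FC(F)(F)c1ccc([N:7]=[N+:1]=[N-:9])cc1.FC(F)(F)[C:6]#[N:4]`

Two bonds have to be made in this case, N7-C6 and N9-N4, and none is drawn as broken: `FC(F)(F)c1ccc([N:7]=[N+:1]=[N-:9])cc1.FC(F)(F)[C:6]#[N:4]>>FC(F)(F)c1ccc(-[n:7]2[n:1][n:9][n:4][c:6]2C(F)(F)F)cc1`. On the left, N7 of the azide chain carries the benzene ring, N1 is the central nitrogen with its formal positive charge, and N9 is the terminal nitrogen with its formal negative charge. The benzene ring also bears a trifluoromethyl group para to N7, and that group takes no part in the drawn bond changes. The partner is a nitrile: C6 is triply bonded to N4 and carries a second trifluoromethyl group. The step drawn here, read from left to right, is a 1,3-dipolar cycloaddition of an organic azide to a nitrile.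

Each new bond joins one terminus of the azide chain to one atom of the nitrile unit: N7 goes to the carbon C6, and N9 goes to the nitrogen N4. The product carries a five-membered ring of four nitrogen atoms and one carbon atom. Read round from the nitrogen that holds the benzene ring, its atoms are N7, N1, N9, N4 and C6, with N1-N9 and C6-N4 as ring bonds. Every ring atom is neutral as drawn, so the formal charges on N1 and N9 are gone from the drawing.

What the drawing leaves open is the height of the way from one side to the other and the place of the transition state on it. For what comes, the level is B3LYP-D3(BJ)/def2-SVP in the gas phase and the energies are given in electronic energy, unless something else is named; a barrier is counted from the complex of the two partners. Throughout, the bond orders are of Wiberg's kind, in the IAO basis. The pairs to watch along the path are N7 with C6 and N9 with N4. 3% into the stretch of the path in which the bonds change, the electronic energy at B3LYP-D3(BJ)/def2-SVP in the gas phase stands at 10.9 kcal/mol above the complex of the two partners; N7-C6 is 2.32 Å long (bond order 0.10), N9-N4 is 2.52 Å long (0.05).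

Where does the transition state lie? The transition state comes at 44% of the stretch of the path in which the bonds change. How far have the bond changes come there? Judged by how far the bond changes have come at the transition state, 30% on average (under 40% early, over 60% late), the transition state is early; the per cent of the stretch says where it lies on the way, which is another measure. How high does it stand? The calculation gives a barrier in electronic energy above the complex of the two partners at B3LYP-D3(BJ)/def2-SVP in the gas phase that comes to 21.7 kcal/mol. Beside it stands a barrier in electronic energy above the complex of the two partners at ωB97M-V/def2-TZVP//B3LYP-D3(BJ)/def2-SVP in the gas phase that comes to 25.1 kcal/mol. The path has a single stage.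

Beyond the transition state the bonds to read are N7-C6 and N9-N4. 77% into the stretch of the path in which the bonds change, the electronic energy at B3LYP-D3(BJ)/def2-SVP in the gas phase stands at 3.1 kcal/mol above the complex of the two partners; N7-C6 is 1.53 Å long (bond order 0.96), N9-N4 is 1.74 Å long (0.86). The point at 77% of that stretch is not the path's end: its energy stands 29.9 kcal/mol above the minimum at the product end of the path. The computed balance of the whole step is a reaction energy in electronic energy between the minima at the two ends of the path at B3LYP-D3(BJ)/def2-SVP in the gas phase that comes to -26.8 kcal/mol.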